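The bonds that form and break stand in this step: `Cc1[nH]n(-c2ccccc2)c(=O)c1[C:5](CC(C)(C)C)=[O:3].[RuH2:1]<-1<-2(<-[P](CC[NH:4]2CC[P]1(C(C)C)C(C)C)(C(C)C)C(C)C)<-[C-]#[O+]>>Cc1[nH]n(-c2ccccc2)c(=O)c1[C@H:5](CC(C)(C)C)[O-:3].[RuH+:1]<-1<-2(<-[P](C(C)C)(C(C)C)CC[NH:4]2CC[P]1(C(C)C)C(C)C)<-[C-]#[O+]`. By the drawing, C5-H1 forms, and Ru1-H1 breaks. The step is the shift of a hydride from a pincer complex of ruthenium to a carbonyl group, as far as the ion pair. An arrow in the drawing is a bond whose two electrons come from the ligand. Behind both energies and geometries stands OrbMol v2, a neural network potential.

The ligands of Ru1 at the start include carbon monoxide and an amine pincer with two diisopropylphosphino arms. The pincer ties N4 to both phosphorus atoms through ethylene bridges, closing two five-membered chelate rings on Ru1. Beside H1, Ru1 holds one further hydrogen, and N4 carries H4. The partner is a ketone, with C5-O3 as its carbonyl group. C5 bears a neopentyl group and a five-membered ring with two neighbouring nitrogens. One of these nitrogens carries a hydrogen and the other a phenyl group, and the ring has a methyl group and a carbonyl group of its own. In the end form, C5 bears the former H1, O3, the neopentyl group and the ring, with a defined configuration. O3 carries a negative charge there, and the ruthenium complex a positive one.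

The drawing leaves several matters open. Do the two molecules meet before H1 moves? How far along is H1 at the transition state, and what path does it take? Does N4-H4 take part? What happens around the metal and the carbonyl group meanwhile? What holds the two ions at the end, and does H1 keep a tie to Ru1? What does the climb cost, and how does the end form stand against the start?

The two molecules form one complex at the start. At the saddle point C5-H1 measures 1.58 Å, and at the transition state Ru1-H1 measures 1.78 Å. The angle Ru1-H1-C5 is 146° at the transition state. At the saddle point O3···H4 is 1.88 Å, and N4-H4 measures 1.03 Å in the transition structure. The angle N4-H4-O3 measures 151° in the transition structure. Ru1-N4 is 2.18 Å at the transition state, and O3-C5 is 1.26 Å in the transition state. At the end H4 is still on N4 and holds O3, and the two ions lie together as a pair. Though it is not drawn, at the end H1 is still held by Ru1 as well. No bond lengths are given for the start and the end, as too few were checked.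

OrbMol v2 was fitted to ωB97M-V/def2-TZVPD, and a small network taught at that level on like steps corrected its electronic energies. Electronic energies hold no zero-point energy, while a hydrogen moves in this step. Barriers are counted from the first minimum, in gas-phase electronic energy. The climb to the saddle point takes a 10.4 kcal/mol barrier. One conformer and arrangement of the partners was followed, and a lower one may exist. Counted from the start, the final form is 7.0 kcal/mol higher. The ion pair faces a barrier of 3.4 kcal/mol for the way back. Just this step of the cycle was calculated.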